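In the reaction as drawn, `CC(=O)[C:6](C)=[N+:3]=[N-:9].N#C[C:1]#[CH:8]>>CC(=O)[C@@:6]1(C)[N:3]=[N:9][CH:8]=[C:1]1C#N`, the carbon C6 of the diazo compound carries an acetyl group and a methyl group, the carbon C1 of the alkyne carries a cyano group, and its neighbour C8 carries a hydrogen atom.

As drawn, from left to right, this step is a 1,3-dipolar cycloaddition of a diazo compound to an alkyne.

The diazo compound `CC(=O)[C:6](C)=[N+:3]=[N-:9]` is a ketone whose carbonyl carbon is joined to C6. C6 is doubly bonded to N3, which bears the formal positive charge, and N3 is doubly bonded to the end atom N9, which bears the formal negative charge. The alkyne `[CH:8]#[C:1]C#N` is a chain of four atoms: the nitrogen and carbon of the cyano group, then C1 and C8. C1-C8 is its triple bond, and C8 is the end of the chain.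

The drawing joins the two ends of the diazo unit to the two alkyne carbons, C6 to C1 and N9 to C8. Two bonds form, C6-C1 and N9-C8. C6-N3 drops to a single bond, and C1-C8 drops to a double bond. N3-N9 is drawn as a double bond on both sides of the arrow. No bond to the acetyl, methyl or cyano group stands among those that change. At the saddle point the reacting atoms C6, N3, N9, C8 and C1 form a ring of five atoms, and the carbonyl of the acetyl group is s-cis to the C6-N3 bond.

The product `CC(=O)[C@@:6]1(C)[N:3]=[N:9][CH:8]=[C:1]1C#N` has a new ring that holds both nitrogen atoms and no formal charges. In it C6 bears four different groups, namely acetyl, methyl, N3 and C1, and the drawing specifies its configuration.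

B3LYP-D3(BJ)/def2-SVP, gas phase, for energies, geometries and harmonic frequencies alike; in this class two molecules meet at the saddle point, and both barriers count from the separated molecules. Added here is the change in zero-point energy, the energy that a molecule's vibrations keep even at absolute zero. The barrier goes from 12.2 kcal/mol in electronic energy to 13.2 kcal/mol with zero-point energy: by +1.0 kcal/mol. Over 227 counted reactions of the class: a median of +0.8 kcal/mol, +0.5 kcal/mol to +1.2 kcal/mol for four in five. A margin of 0.4 kcal/mol around the electronic barrier plus 0.8 kcal/mol took in at least four in five of these reactions: keep it for a further reaction. 12.2 kcal/mol plus 0.8 kcal/mol makes 13.0 kcal/mol; computed: 13.2 kcal/mol; the gap, 0.2 kcal/mol, lies inside the margin.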